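A: Start from `O[C:5](C[C:1]1([OH:4])CC[CH2:9]1)=[O:7]`. C1 is a ring carbon of a four-membered ring. It bears the hydroxyl group O4-H4 and a methylene arm that ends in the carboxylic acid carbon C5. C9 is a ring methylene next to C1. O7 is the carbonyl oxygen of the acid.

B: And the product?

A: `O[C:5]1([OH:7])C[C:1](=[O:4])CC[CH2:9]1`. The ring now has six members. C1 is a ketone carbon, and C5 has become a ring carbon with two hydroxyl groups.

B: Then name the bonds.

A: C9-C1 breaks and C5-C9 forms, so C9 passes from C1 to C5 and the ring takes in the methylene arm and C5. O4-H4 breaks and O7-H4 forms, which hands the hydrogen from the alcohol oxygen to the acid oxygen. C1-O4 rises to a double bond. C5-O7 drops to a single bond.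

B: All in the same step?

A: Yes, through one saddle point, where the reacting atoms form a ring of six atoms: C1, O4, H4, O7, C5 and C9.

B: A carbon shift and a hydrogen transfer through one saddle point. How high is it, and how does the number depend on the level chosen?

A: The convention comes before the energies: the level is B3LYP-D3(BJ)/def2-SVP in the gas phase and the energies are given in electronic energy, unless something else is named; a barrier is counted from the minimum at the reactant end of the path. The saddle point and the minima on both sides were optimised there, and the other levels are single points on those structures.

B: Then the barriers, level by level.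

A: For this step, the barrier in electronic energy above the minimum at the reactant end of the path in the gas phase, always with the saddle point and the minima on both sides as optimised at B3LYP-D3(BJ)/def2-SVP, comes to 57.5 kcal/mol at B3LYP-D3(BJ)/def2-SVP, 59.2 kcal/mol at B3LYP/def2-SVP and 64.1 kcal/mol at ωB97M-V/def2-TZVP.

B: What lies between the two ends of the path?

A: At the geometry's own level the calculation finds a reaction energy in electronic energy between the minima at the two ends of the path at B3LYP-D3(BJ)/def2-SVP in the gas phase that comes to -1.2 kcal/mol. Next is a reaction energy in electronic energy between the minima at the two ends of the path at B3LYP/def2-SVP//B3LYP-D3(BJ)/def2-SVP in the gas phase that comes to 0.0 kcal/mol. The third entry is a reaction energy in electronic energy between the minima at the two ends of the path at ωB97M-V/def2-TZVP//B3LYP-D3(BJ)/def2-SVP in the gas phase that comes to -2.4 kcal/mol.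

B: Now the barrier shifts against the geometry's own level, in the same order.

A: Set against B3LYP-D3(BJ)/def2-SVP, B3LYP/def2-SVP//B3LYP-D3(BJ)/def2-SVP raises the barrier, counted from the minimum at the reactant end of the path, by 1.7 kcal/mol, both in electronic energy in the gas phase.

B: And the remaining level?

A: Set against B3LYP-D3(BJ)/def2-SVP, ωB97M-V/def2-TZVP//B3LYP-D3(BJ)/def2-SVP raises the barrier, counted from the minimum at the reactant end of the path, by 6.6 kcal/mol, both in electronic energy in the gas phase.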